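The reacting atoms in `C[C:2](=O)[O:3]/[C:4](C)=[N:5]/c1ccc(Cl)cc1>>C[C:2](=O)[N:5](c1ccc(Cl)cc1)[C:4](C)=[O:3]` carry two methyl groups, a carbonyl oxygen and a substituted phenyl ring. As drawn, from left to right, this step is a Mumm rearrangement. The reactant `C[C:2](=O)[O:3]/[C:4](C)=[N:5]/c1ccc(Cl)cc1` holds an open chain of four labelled atoms, C2, O3, C4 and N5, joined in that order. C2 is the carbon of an acetyl group: it bears a methyl group and a doubly bonded oxygen, and its remaining bond goes to O3. O3 is the single oxygen that bridges C2 and C4. C4 bears the second methyl group and is doubly bonded to N5. N5 bears the phenyl ring, which has a chlorine atom at the position para to the nitrogen. None of the four labelled atoms carries a hydrogen, and the molecule is neutral, with no formal charge on any atom. The two ends of the chain, C2 and N5, are unbonded in the reactant, with O3 and C4 between them. Four bonds change in the step. The new bond N5-C2 forms and the bond O3-C2 breaks, so the acetyl group leaves the oxygen and comes to stand on the nitrogen. C4-O3 rises to a double bond, and C4-N5 drops to a single bond. In the product `C[C:2](=O)[N:5]([C:4](C)=[O:3])c1ccc(Cl)cc1`, N5 bears three carbon substituents, the acetyl carbons C2 and C4 and the chlorophenyl ring, and O3 is now the carbonyl oxygen of C4, bonded to that carbon alone. Electronic energies in the gas phase, barriers from the reactant at its lowest located minimum; both levels on geometries from B3LYP-D3(BJ)/def2-SVP. This step's barrier reads 17.8 kcal/mol at B3LYP-D3(BJ)/def2-SVP and 20.5 kcal/mol at ωB97M-V/def2-TZVP, a move by +2.7 kcal/mol. Among the 110 steps of its class computed alike the median move is +1.9 kcal/mol; between +0.8 kcal/mol and +2.7 kcal/mol lie eight of ten: this step lies at the upper edge of that span. A next step of this class computed alike: its barrier at B3LYP-D3(BJ)/def2-SVP plus the class's median, give or take 1.1 kcal/mol, is what to expect at ωB97M-V/def2-TZVP: it held in eight of ten or more of these steps. For this step too the sum came within the allowance: 19.7 kcal/mol, 0.8 kcal/mol from its barrier at ωB97M-V/def2-TZVP; with nothing added the two barriers lie 2.7 kcal/mol apart; this step is itself among the 110 steps counted.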